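The forecaster could see the two drawn molecules, the list of bonds that change, and the method to be used; no energy, no distance and no bond order was available to it. As for the names used below, partner A is `C[CH2:8][OH:3]`, which bears H8, O3, H3 and C8, and partner B is `[CH2:5]=[CH:6]C`, which bears C5 and C6. The drawn structures fix the bookkeeping. C8 carries H8 and the hydroxyl oxygen O3, and O3 carries H3. C5 is the methylene end of the alkene, and C6 bears a methyl group. C6-H8 forms and C5-H3 forms, whereas C8-H8 breaks and H3-O3 breaks. The products are `C[CH2:6][CH3:5]` and `C[CH:8]=[O:3]`. The reacting atoms C5, C6, H8, C8, O3 and H3 make up a ring of six at the transition state.

From these structures the forecaster reasoned that both hydrogens would pass across in a single event with no intermediate. It reasoned that two sigma bonds would have to be given up at once, and that the pi bond of the alkene would offer only weak assistance. The forecaster therefore expected a demanding climb, although it thought that the overall change would release some energy. The two methyl groups were expected to ease that climb only slightly. On the geometry, the forecaster argued that H3 should behave as the acidic hydrogen and that C5 should be the natural site to receive it. It pictured H3 clearly in flight at the saddle point, and it expected that hydrogen to lie somewhat closer to O3 than to C5. Because the process was thought to be energy-releasing yet strongly activated, the forecaster concluded that the transition state should be central.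

Now to the results, geometry before energy. The calculation gives an H3-O3 distance of 0.97 Å at the reactant end of the path in the starting complex. At the saddle point it gives lengths of 1.44 Å for C6-H8 and 1.34 Å for C5-H3 and 1.28 Å for C8-H8 and 1.24 Å for H3-O3 at the transition state. How far each bond has changed calls for a definition: the bond orders are of Wiberg's kind, in the IAO basis and the charges are IAO charges, at B3LYP-D3(BJ)/def2-SVP. On that scale the calculation finds that H3-O3 has covered 49% of the way to its product bond order at the transition state, and that C5-H3 has covered 47% of the way to its product bond order. For the two bonds to H3, H3-O3 and C5-H3 are about equally far along at the transition state. Over the whole set, the four forming and breaking bonds have made 45% of their change in bond order on average at the transition state. On the course of the reaction, the path runs in one stage.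

The energies need a convention: unless something else is named, an energy here is an electronic energy at M06-2X/def2-TZVP on geometries from B3LYP-D3(BJ)/def2-SVP in the gas phase, and a barrier is counted from the complex of the two partners. The calculation gives a barrier of 40.3 kcal/mol in electronic energy above the complex of the two partners at M06-2X/def2-TZVP//B3LYP-D3(BJ)/def2-SVP in the gas phase. For the whole step it gives a reaction energy of -11.6 kcal/mol in electronic energy between the minima at the two ends of the path at M06-2X/def2-TZVP//B3LYP-D3(BJ)/def2-SVP in the gas phase. The cost of deforming each molecule into its saddle-point shape can also be stated: the electronic distortion energy of partner A at B3LYP-D3(BJ)/def2-SVP in the gas phase, 47.3 kcal/mol, is larger than that of partner B, 15.5 kcal/mol. Set against these costs, the calculation gives an electronic interaction energy of -36.1 kcal/mol between the two distorted partners at the transition state at B3LYP-D3(BJ)/def2-SVP in the gas phase.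

The verdicts can then be taken item by item. On the bond that H3 leaves: the blind forecast of 1.25 Å for H3-O3 at the transition state came out 0.01 Å too long, which counts as a hit. On the bond that H3 makes: the forecast of 1.35 Å for C5-H3 came out 0.01 Å too long, which counts as a hit. On the place of the saddle point along the path: the blind forecast that the transition state would be central holds: this is a central transition state. On the barrier: the blind forecast of 56.0 kcal/mol for the barrier in electronic energy above the complex of the two partners at M06-2X/def2-TZVP//B3LYP-D3(BJ)/def2-SVP in the gas phase came out 15.7 kcal/mol too high.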